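The forecaster pictured one intramolecular rearrangement on seeing `C[O:5][C:4](C)(C)C[CH:2]=[CH2:8]>>C[O:5][CH2:8][C@H:2]1C[C:4]1(C)C`. The drawn reactant has the methoxy oxygen O5 bonded to the tertiary carbon C4, which also carries two methyl groups. One methylene group joins C4 to the alkene carbon C2, and C8 is the terminal carbon of that alkene. In the drawn product C4, C2 and the methylene carbon make a three-membered ring, and O5 is bonded to C8, which stands outside the ring. Two bonds form, C4-C2 and C8-O5, and one breaks, C4-O5, while C2-C8 drops to a single bond.

The forecaster reasoned that O5 would leave C4 while C2 would close onto C4, and that C8 would pick up the displaced oxygen. The forecaster argued that the two methyl groups on C4 would stabilize the positive charge building there as C4-O5 stretched. The forecaster judged the methoxy group a poor leaving group without acid or solvent. The forecaster concluded that the transition state must carry a good deal of charge separation, with an incipient tertiary cation at C4 and an alkoxide-like oxygen bridging between C4 and C8. That separation should be costly, and closing a three-membered ring in the same motion should add to the cost. Both costs should go into the barrier. The forecaster pictured a tight transition state. C4-C2 should be partway formed by then, since the carbon skeleton should already have folded. C4-O5 should be clearly stretched at that point, and the two distances should come out about alike. With bond breaking and bond making comparably advanced and the ring only partly closed, the transition state should lie central between reactant and product.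

The reacting atoms C4, C2, C8 and O5 form a ring of four atoms at the transition state. The calculation locates this saddle point with a single imaginary frequency of 576i cm-1, and along the path the bonds change in one stage. Barriers are counted from the minimum at the reactant end of the path; unless something else is named they are given in electronic energy, in the gas phase, at B3LYP-D3(BJ)/def2-SVP. The overall step comes with a reaction energy in electronic energy between the minima at the two ends of the path at B3LYP-D3(BJ)/def2-SVP in the gas phase that comes to 3.8 kcal/mol. How high is the climb? For the saddle point the calculation has a barrier in electronic energy above the minimum at the reactant end of the path at M06-2X/def2-TZVP//B3LYP-D3(BJ)/def2-SVP in the gas phase that comes to 83.3 kcal/mol. The next figure is a barrier in electronic energy above the minimum at the reactant end of the path at ωB97M-V/def2-TZVP//B3LYP-D3(BJ)/def2-SVP in the gas phase that comes to 80.4 kcal/mol. Then comes a barrier in electronic energy above the minimum at the reactant end of the path at B3LYP-D3(BJ)/def2-SVP in the gas phase that comes to 74.9 kcal/mol. The blind forecast of 48.0 kcal/mol for the barrier in electronic energy above the minimum at the reactant end of the path at B3LYP-D3(BJ)/def2-SVP in the gas phase was 26.9 kcal/mol too low.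

The geometry can now be taken bond by bond. The breaking bond starts from a C4-O5 distance of 1.43 Å at the reactant end of the path. The optimised saddle point has a C4-O5 distance of 2.14 Å at the transition state. The forecast of 2.15 Å for C4-O5 was 0.01 Å too long, which counts as a hit. For the new ring bond the computed structure has a C4-C2 distance of 2.37 Å. The forecast of 2.15 Å for C4-C2 was 0.22 Å too short. The path ends with a C4-C2 distance of 1.51 Å at the product end of the path. The new bond to oxygen stands with a C8-O5 distance of 1.68 Å at the transition state, and its end point is a C8-O5 distance of 1.41 Å at the product end of the path. In the comparison of the two carbon-oxygen bonds, C4-O5 at the transition state, 2.14 Å, is longer than C8-O5, 1.68 Å.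

What does the imaginary mode move? Of the stretching of the three forming and breaking bonds in the imaginary mode, C8-O5 makes up 63%. Of the stretching of the three forming and breaking bonds in the imaginary mode, C4-O5 makes up 35%. Of the stretching of the three forming and breaking bonds in the imaginary mode, C4-C2 makes up 3%.

How far has each bond come at the saddle point? By bond order is meant the Wiberg bond order in the IAO basis, by charge the IAO charge. The structure there has a C8-O5 bond order of 0.60 at the transition state and a C4-C2 bond order of 0.27. Beside these stand a C4-O5 bond order of 0.34 and a C2-C8 bond order of 1.34. The terminal alkene carbon goes from C8 with a charge of -0.30 e at the reactant end of the path to C8 with a charge of -0.09 e at the transition state. The internal alkene carbon goes from C2 with a charge of -0.12 e at the reactant end of the path to C2 with a charge of -0.36 e at the transition state. C4-C2 has made 28% of its change in bond order, while C8-O5 has made 63% of its change in bond order. C4-O5 has made 64% of its change in bond order. At the transition state, C4-O5 and C8-O5 are about equally far along. The three forming and breaking bonds have made 52% of their change in bond order on average at the transition state, and the calculation adds a synchronicity of 0.78 at the transition state. On the position of the transition state along the path, the blind forecast that the transition state would be central holds: this is a central transition state.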